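In `[N-:4]=[N+:7]=[O:3].COB(OC)[C:8]#[CH:6]>>COB(OC)[c:8]1[n:4][n:7][o:3][cH:6]1`, two new bonds have to be made: O3-C6 and N4-C8. The oxygen end O3 of `[N-:4]=[N+:7]=[O:3]` has to reach C6, the alkyne carbon that bears hydrogen. The terminal nitrogen N4 has to reach C8, the alkyne carbon that bears the dimethoxyboryl group. No drawn bond is cut outright. O3-N7 drops to a single bond, and C6-C8, a triple bond in `[CH:6]#[C:8]B(OC)OC`, stays in the product as a bond of the ring. That ring has five members, C8, N4, N7, O3 and C6, with the dimethoxyboryl group still on C8. As drawn, from left to right, this step is a 1,3-dipolar cycloaddition of nitrous oxide to an alkyne.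

At the saddle point the reacting atoms form a ring of five atoms. That saddle point and the minima on both sides were optimised at B3LYP-D3(BJ)/def2-SVP in the gas phase, and every other level here is a single point on those geometries. How high is the barrier at the geometry's own level? What does each single point give for this saddle point, and how far does each number lie from the first?

What follows is electronic energy at B3LYP-D3(BJ)/def2-SVP in the gas phase, with each barrier counted from the separated molecules, wherever nothing else is named. The geometry's own level yields a barrier of 22.1 kcal/mol at B3LYP-D3(BJ)/def2-SVP in the gas phase, in electronic energy, above the separated molecules.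

The two levels that share the basis set of the geometry come next, then the level with a basis set of its own. One single point returns a barrier of 26.6 kcal/mol at B3LYP/def2-SVP//B3LYP-D3(BJ)/def2-SVP in the gas phase, in electronic energy, above the separated molecules. The next has a barrier of 26.5 kcal/mol at ωB97X-D/def2-SVP//B3LYP-D3(BJ)/def2-SVP in the gas phase, in electronic energy, above the separated molecules. The last of the three comes to a barrier of 27.4 kcal/mol at M06-2X/6-311+G(d,p)//B3LYP-D3(BJ)/def2-SVP in the gas phase, in electronic energy, above the separated molecules.

Now the reaction energies, in the same order. The geometry's own level yields a reaction energy of -42.9 kcal/mol at B3LYP-D3(BJ)/def2-SVP in the gas phase, in electronic energy, between the separate, relaxed molecules of the two sides. The first single point returns a reaction energy of -38.9 kcal/mol at B3LYP/def2-SVP//B3LYP-D3(BJ)/def2-SVP in the gas phase, in electronic energy, between the separate, relaxed molecules of the two sides. The second has a reaction energy of -46.2 kcal/mol at ωB97X-D/def2-SVP//B3LYP-D3(BJ)/def2-SVP in the gas phase, in electronic energy, between the separate, relaxed molecules of the two sides. The third comes to a reaction energy of -43.0 kcal/mol at M06-2X/6-311+G(d,p)//B3LYP-D3(BJ)/def2-SVP in the gas phase, in electronic energy, between the separate, relaxed molecules of the two sides.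

What remains is the distance of each single-point barrier from the barrier at the geometry's own level, again level by level. Going from B3LYP-D3(BJ)/def2-SVP to B3LYP/def2-SVP//B3LYP-D3(BJ)/def2-SVP, in electronic energy in the gas phase, raises the barrier, counted from the separated molecules, by 4.5 kcal/mol. For the next level, going from B3LYP-D3(BJ)/def2-SVP to ωB97X-D/def2-SVP//B3LYP-D3(BJ)/def2-SVP, in electronic energy in the gas phase, raises the barrier, counted from the separated molecules, by 4.4 kcal/mol. For the last, going from B3LYP-D3(BJ)/def2-SVP to M06-2X/6-311+G(d,p)//B3LYP-D3(BJ)/def2-SVP, in electronic energy in the gas phase, raises the barrier, counted from the separated molecules, by 5.3 kcal/mol.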